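`FC(F)(F)C[C:5]1(CC(F)(F)F)[N:3]=[N:1][CH2:6][S:7]1`

A: C5 carries two trifluoroethyl groups and is bonded to N3 and S7. C6 is a methylene carbon between N1 and S7, and N1 is joined to N3 by a double bond. These five atoms make up a five-membered ring.

B: And the step as drawn?

A: It reads `FC(F)(F)C[C:5]1(CC(F)(F)F)[N:3]=[N:1][CH2:6][S:7]1>>FC(F)(F)C[C-:5](CC(F)(F)F)[S+:7]=[CH2:6].[N:3]#[N:1]`. C6-N1 and N3-C5 break, and the two nitrogen atoms leave as one molecule. C6-S7 rises to a double bond, and N1-N3 to a triple bond. C5 keeps its two trifluoroethyl groups and bears a negative formal charge, with a positive formal charge on S7.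

B: As drawn, from left to right, this step is a loss of dinitrogen from a 2,5-dihydro-1,3,4-thiadiazole to a reactive thiocarbonyl ylide, which goes on to a thiirane in the Barton-Kellogg olefination. Where do the structures come from?

A: The saddle point and the minima on both sides were optimised at B3LYP-D3(BJ)/def2-SVP in gas phase. Every other level is a single point on those geometries. What follows is electronic energy at B3LYP-D3(BJ)/def2-SVP in the gas phase, with each barrier counted from the reactant at its lowest located minimum, wherever nothing else is named.

B: So what is open? Which way does the barrier shift on leaving the geometry's own level, and by how much at each level? How high is it at each one?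

A: Take the shifts in turn, beginning with the level nearest in name. In the calculation, from B3LYP-D3(BJ)/def2-SVP to B3LYP/6-31G(d)//B3LYP-D3(BJ)/def2-SVP the barrier, counted from the reactant at its lowest located minimum, moves by 0.7 kcal/mol: the two values count as about the same; both barriers are in electronic energy in the gas phase.

B: And the next functional name?

A: That name comes with two basis sets. From B3LYP-D3(BJ)/def2-SVP to PBE0-D3(BJ)/def2-SVP//B3LYP-D3(BJ)/def2-SVP the barrier, counted from the reactant at its lowest located minimum, rises by 5.2 kcal/mol; both barriers are in electronic energy in the gas phase. With the second basis set, from B3LYP-D3(BJ)/def2-SVP to PBE0-D3(BJ)/def2-TZVP//B3LYP-D3(BJ)/def2-SVP the barrier, counted from the reactant at its lowest located minimum, rises by 1.3 kcal/mol; both barriers are in electronic energy in the gas phase.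

B: Two levels remain. Do they share a basis set?

A: They do. From B3LYP-D3(BJ)/def2-SVP to ωB97M-V/def2-TZVP//B3LYP-D3(BJ)/def2-SVP the barrier, counted from the reactant at its lowest located minimum, rises by 3.2 kcal/mol; both barriers are in electronic energy in the gas phase. For the remaining one, from B3LYP-D3(BJ)/def2-SVP to ωB97X-D/def2-TZVP//B3LYP-D3(BJ)/def2-SVP the barrier, counted from the reactant at its lowest located minimum, rises by 3.3 kcal/mol; both barriers are in electronic energy in the gas phase.

B: Now the barriers themselves, in the same order?

A: Keeping the structures of the saddle point and of the minima on both sides as B3LYP-D3(BJ)/def2-SVP gave them, the barrier in electronic energy above the reactant at its lowest located minimum in the gas phase is 26.1 kcal/mol at B3LYP-D3(BJ)/def2-SVP, 26.8 kcal/mol at B3LYP/6-31G(d), 31.3 kcal/mol at PBE0-D3(BJ)/def2-SVP, 27.4 kcal/mol at PBE0-D3(BJ)/def2-TZVP, 29.3 kcal/mol at ωB97M-V/def2-TZVP and 29.4 kcal/mol at ωB97X-D/def2-TZVP.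

B: And what lies between the two sides at each level?

A: The calculation finds a reaction energy of 6.3 kcal/mol between the separate, relaxed molecules of the two sides, in electronic energy at B3LYP-D3(BJ)/def2-SVP in the gas phase. Next comes a reaction energy of 6.3 kcal/mol between the separate, relaxed molecules of the two sides, in electronic energy at B3LYP/6-31G(d)//B3LYP-D3(BJ)/def2-SVP in the gas phase. The pair with the shared functional name has a reaction energy of 13.0 kcal/mol between the separate, relaxed molecules of the two sides, in electronic energy at PBE0-D3(BJ)/def2-SVP//B3LYP-D3(BJ)/def2-SVP in the gas phase, and then a reaction energy of 3.4 kcal/mol between the separate, relaxed molecules of the two sides, in electronic energy at PBE0-D3(BJ)/def2-TZVP//B3LYP-D3(BJ)/def2-SVP in the gas phase. After those stands a reaction energy of 0.5 kcal/mol between the separate, relaxed molecules of the two sides, in electronic energy at ωB97M-V/def2-TZVP//B3LYP-D3(BJ)/def2-SVP in the gas phase. The remaining level has a reaction energy of -1.0 kcal/mol between the separate, relaxed molecules of the two sides, in electronic energy at ωB97X-D/def2-TZVP//B3LYP-D3(BJ)/def2-SVP in the gas phase.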